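On seeing `C/[CH:7]=[CH:8]\[C:2](C)=[C:6](\C)O>>C[C@@H:7]1[CH:8]=[C:2](C)[C@@:6]1(C)O`, the forecaster reasoned that a conjugated diene would close onto a cyclobutene.

Which atoms take part? The chain runs C7, C8, C2, C6, with a methyl group on C7, a methyl group on C2, and a methyl group and a hydroxyl group on C6. C6-C7 forms and closes a four-membered ring. C2-C8 rises to a double bond, C6-C2 drops to a single bond, and C8-C7 drops to a single bond.

How high should the barrier be? The forecaster reasoned that closing the ring would trade a pi bond for a sigma bond in a four-membered ring. It expected the forward direction to cost energy, and it expected the transition state to pay much of that cost already. The forecaster judged that the substituents would change this picture only slightly. The hydroxyl group on C6 should ease the bond-making a little, and the three methyl groups should give mild help. The barrier should therefore sit somewhat below that of the unsubstituted case.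

What should the transition state look like? The forecaster reasoned that an uphill step should have a transition state resembling the product. It expected the ends of the chain to be pyramidalized already and C2-C8 to be largely double. The forecaster expected C6-C7 to lie between its separation in the reactant and the final single bond. It concluded that the transition state would be late.

How many stages does the closure take? The path has a single stage.

What does the closure cost? Energies are given in electronic energy at M06-2X/def2-TZVP//B3LYP-D3(BJ)/def2-SVP in the gas phase, unless something else is named, and a barrier is counted from the minimum at the reactant end of the path. The calculation gives a reaction energy of 10.8 kcal/mol in electronic energy between the minima at the two ends of the path at M06-2X/def2-TZVP//B3LYP-D3(BJ)/def2-SVP in the gas phase. The climb comes out as a 57.2 kcal/mol barrier in electronic energy above the minimum at the reactant end of the path at M06-2X/def2-TZVP//B3LYP-D3(BJ)/def2-SVP in the gas phase. The blind forecast of 38.0 kcal/mol for the barrier in electronic energy above the minimum at the reactant end of the path at M06-2X/def2-TZVP//B3LYP-D3(BJ)/def2-SVP in the gas phase was 19.2 kcal/mol too low.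

How far apart are the two ends of the new bond? For this ring bond the optimised structures show C6-C7 at 1.59 Å at the product end of the path and C6-C7 at 2.26 Å at the transition state. The forecast of 2.15 Å for C6-C7 was 0.11 Å too short, which counts as a hit.

What charges do those two atoms carry? The bond orders are of Wiberg's kind, in the IAO basis and the charges are IAO charges, at B3LYP-D3(BJ)/def2-SVP. At the hydroxyl-bearing end the calculation has C6 with a charge of 0.22 e at the reactant end of the path and C6 with a charge of 0.24 e at the transition state. At the methyl-bearing end of the chain stand C7 with a charge of -0.15 e at the reactant end of the path and C7 with a charge of -0.16 e at the transition state.

How far have the bonds come? The new bond and its neighbour show C6-C7 with a bond order of 0.48 and C6-C2 with a bond order of 1.23. Beside them stand C2-C8 with a bond order of 1.55 and C8-C7 with a bond order of 1.34. C6-C7 stands at 49% of its change in bond order. The blind forecast that the transition state would be late does not hold: this is a central transition state.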